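`CC(=O)[C:4](/[CH:6]=[N:7]/C)=[N+:5]=[N-:8]`

The acetyl group sits on C4 and the methyl group on N7 in the step as drawn: `CC(=O)[C:4](/[CH:6]=[N:7]/C)=[N+:5]=[N-:8]>>CC(=O)[c:4]1[cH:6][n:7](C)[n:8][n:5]1`. The step drawn here, read from left to right, is a ring closure of an alpha-diazoimine to a 1,2,3-triazole. On the left stands one open-chain molecule, `C/[N:7]=[CH:6]/[C:4](=[N+:5]=[N-:8])C(C)=O`. C4 is the carbon of its diazo unit, with N5 as the central nitrogen, formally positive, and N8 as the terminal nitrogen, formally negative. C6 and N7 make up the imine, joined at C6 to C4. On the right stands one molecule again, `CC(=O)[c:4]1[cH:6][n:7](C)[n:8][n:5]1`, a five-membered ring with no formal charges. The one new bond is N7-N8, which joins the imine nitrogen to the terminal diazo nitrogen and closes the ring. No bond breaks outright as drawn. In the drawing of the ring with localised double bonds, N7-C6 and C4-N5 drop to single bonds and C6-C4 rises to a double bond. A reaction energy here is the product side's energy less the reactant side's, taken between the reactant and the product, each at its lowest located minimum; everything here is at B3LYP-D3(BJ)/def2-SVP in the gas phase, the geometries and harmonic frequencies too; throughout this class one molecule becomes another; 298.15 K, every species an ideal gas at 1 atm. The electronic reaction energy of this step, -19.4 kcal/mol, becomes -16.7 kcal/mol in free energy: the correction amounts to +2.7 kcal/mol. By itself the entropy term is +1.3 kcal/mol: no molecule is gained or lost, so little free motion is traded for vibration or back; zero-point energy and thermal enthalpy make up the other +1.4 kcal/mol of the correction. Whatever the class, over 14,077 computed steps in which one molecule becomes another, the largest with 26 non-hydrogen atoms, the median of the corrections is 0.0 kcal/mol and four in five fall between -1.7 kcal/mol and +2.8 kcal/mol; for any such step of a class not counted here the electronic reaction energy stands as the estimate; margin 2.8 kcal/mol. For the 92 steps counted in this class alone the correction has a median of +3.1 kcal/mol and spans +2.3 kcal/mol to +3.7 kcal/mol in four cases of five; this step's own correction lies inside that range. The reaction energy in free energy of a further step of this class is estimated by its electronic reaction energy plus 3.1 kcal/mol, the margin being 0.8 kcal/mol, that range's farthest reach from its median; the margins told here describe the correction's spread, not the reaction energy's accuracy. Here the rule by the count of molecules leaves -19.4 kcal/mol as it stands, and the calculation gives -16.7 kcal/mol: a gap of 2.7 kcal/mol, inside that rule's margin of 2.8 kcal/mol. The class's rule on this step: -19.4 kcal/mol plus 3.1 kcal/mol gives -16.3 kcal/mol, 0.4 kcal/mol from the computed -16.7 kcal/mol, inside the class's margin of 0.8 kcal/mol; of the two the class's rule lands nearer.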